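A forecaster seeing only the two structures would look first at the groups that surround the reacting atoms. As drawn, the reaction is `CC(=O)[C:1]#[N+:2][O-:7].N#C/[CH:6]=[CH:4]/C(F)(F)F>>CC(=O)[C:1]1=[N:2][O:7][C@H:4](C(F)(F)F)[C@H:6]1C#N`. The step drawn here, read from left to right, is a 1,3-dipolar cycloaddition of a nitrile oxide to an alkene. Partner A is `CC(=O)[C:1]#[N+:2][O-:7]`, which bears C1, N2 and O7, and partner B is `N#C/[CH:6]=[CH:4]/C(F)(F)F`, which bears C4 and C6. In partner A, C1 carries the acetyl group and is bonded to N2, and N2 is bonded to O7. In partner B, a double bond joins C6 to C4, with the cyano group on C6 and the trifluoromethyl group on C4. The bonds C1-C6 and O7-C4 form, C6-C4 drops to a single bond, C1-N2 drops from a triple to a double bond, and the product holds a ring of five atoms: C1, N2, O7, C4 and C6. All three substituents stay on the atoms that carried them.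

The forecaster reasoned that the acetyl group would withdraw electrons from the dipole. It reasoned that the cyano and trifluoromethyl groups would do the same to the alkene. Both partners would then be electron-poor, and the pair would lack the polar matching of a donor-type dipole with an acceptor alkene. The forecaster concluded that this mismatch would raise the barrier above that of a well-matched pair. It expected the two forming bonds to develop unequally. It took the carbon end of the dipole to be the softer end and mistook it for the more nucleophilic end, which in a nitrile oxide is the oxygen, and it reasoned that the cyano group on C6 would polarise the alkene most strongly. The forecaster concluded that C1-C6 should be the more advanced bond and that O7-C4 should lag. The forecaster pictured both bonds as still far from their product lengths, and it concluded that the transition state would be central.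

Turning to the calculation, the path runs in one stage, and its saddle point has a single imaginary frequency of 387i cm-1. The geometry of that saddle point is the natural place to begin. The optimised structure has C1-C6 measuring 2.17 Å at the transition state. The forecast of 2.18 Å for C1-C6 is 0.01 Å longer than the calculated value and counts as a hit. The carbon-oxygen contact comes next, with O7-C4 measuring 2.30 Å. The forecast of 2.40 Å for O7-C4 is 0.10 Å longer than the calculated value and counts as a hit. For comparison, the computed path ends with C1-C6 measuring 1.52 Å at the product end of the path and O7-C4 measuring 1.44 Å.

Lengths alone leave open how far the electrons have moved between the atoms. Bond orders are Wiberg bond orders in the IAO basis and charges are IAO charges, at B3LYP-D3(BJ)/def2-SVP. The two new contacts carry C1-C6 with a bond order of 0.29 at the transition state and O7-C4 with a bond order of 0.23. Inside the partners stand C1-N2 with a bond order of 2.06, C6-C4 with a bond order of 1.56 and N2-O7 with a bond order of 1.45. C1-C6 stands at 31% of its change in bond order, and O7-C4 stands at 25% of its change in bond order. The two forming bonds have made 28% of their change in bond order on average. The blind forecast that the transition state would be central does not hold: the saddle point is early.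

The energies remain. Unless something else is named, an energy here is an electronic energy at ωB97M-V/def2-TZVP on geometries from B3LYP-D3(BJ)/def2-SVP in the gas phase, and a barrier is counted from the complex of the two partners. For the step as a whole, the calculation has a reaction energy of -44.1 kcal/mol in electronic energy between the minima at the two ends of the path at ωB97M-V/def2-TZVP//B3LYP-D3(BJ)/def2-SVP in the gas phase. The frontier orbitals of the two partners offer two pairings. Partner A brings the HOMO of partner A at -7.6 eV at B3LYP-D3(BJ)/def2-SVP and the LUMO of partner A at -2.3 eV at B3LYP-D3(BJ)/def2-SVP. Partner B brings the HOMO of partner B at -8.7 eV at B3LYP-D3(BJ)/def2-SVP and the LUMO of partner B at -2.6 eV at B3LYP-D3(BJ)/def2-SVP. Of the two pairings, the gap from the HOMO of partner A to the LUMO of partner B at B3LYP-D3(BJ)/def2-SVP, 5.1 eV, is smaller than the gap from the HOMO of partner B to the LUMO of partner A at B3LYP-D3(BJ)/def2-SVP, 6.4 eV. In the saddle-point structure, partner A has given up 0.04 e of charge at the transition state, and partner B has taken up 0.04 e of charge at the transition state.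

What does it cost to bring each partner into its saddle-point shape? The electronic distortion energy of partner B at B3LYP-D3(BJ)/def2-SVP in the gas phase, 5.4 kcal/mol, is smaller than that of partner A, 18.2 kcal/mol. The contact between the two shapes brings an electronic interaction energy of -17.7 kcal/mol between the two distorted partners at the transition state at B3LYP-D3(BJ)/def2-SVP in the gas phase. The 18.2 kcal/mol of electronic energy to distort partner A, the 5.4 kcal/mol of electronic energy to distort partner B and the electronic interaction energy of -17.7 kcal/mol between them add up to the barrier of 5.9 kcal/mol in electronic energy above the separated molecules at B3LYP-D3(BJ)/def2-SVP in the gas phase. The height of the step from the complex closes the case, and here the computed path has a 15.2 kcal/mol barrier in electronic energy above the complex of the two partners at ωB97M-V/def2-TZVP//B3LYP-D3(BJ)/def2-SVP in the gas phase. The blind forecast of 16.0 kcal/mol for the barrier in electronic energy above the complex of the two partners at ωB97M-V/def2-TZVP//B3LYP-D3(BJ)/def2-SVP in the gas phase lies 0.8 kcal/mol over the calculated value and counts as a hit.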